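I have one drawing in front of me: `COC/[N:2]=[C:5](C)/[CH:3]=[C:8](/C)[O:9][C:4](C)=O>>COC[N:2](/[C:5](C)=[CH:3]\[C:8](C)=[O:9])[C:4](C)=O`. The forecaster thought that the acetyl group on O9 should move over to N2.

I check that against the atoms. N2 carries the methoxymethyl group and a double bond to C5. C5 carries a methyl group and is joined to C3. C3 has a double bond to C8. C8 carries a methyl group and O9. O9 holds C4, and C4 carries a methyl group and a double-bonded oxygen. The left side of the drawing holds no ring. On the right side C4 is bonded to N2. So N2-C4 forms and O9-C4 breaks. C5-C3 rises to a double bond. C8-O9 rises to a double bond. N2-C5 drops to a single bond. C3-C8 drops to a single bond. The step drawn here, read from left to right, is a 1,5-shift of an acyl group from oxygen to nitrogen.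

I go back to the forecaster and follow its reasoning. The forecaster pictured one concerted step through a cyclic transition state. It reasoned that the lone pair on N2 should attack C4 and that O9-C4 should lengthen in the same motion. It thought the pi electrons would relocate along the frame as this happened. The forecaster judged that an amide with a ketone would be considerably more stable than an imine with an enol ester. The forecaster reasoned that both partial bonds would be coupled through C4, so that they should be of comparable length. It expected N2-C4 to be a little longer than O9-C4. The forecaster reasoned that a move with no proton relay and no solvent to assist would get no help on its climb. It thought the cyclic geometry would keep that climb within reach. The forecaster concluded with a figure for the barrier and a figure for each partial bond. The forecaster concluded that the transition state would be central.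

Now I turn to the calculation, and I commit to one thing at a time. Energies come up next. What follows is electronic energy at ωB97M-V/def2-TZVP on geometries from B3LYP-D3(BJ)/def2-SVP in the gas phase wherever nothing else is named, with each barrier counted from the reactant at its lowest located minimum. I take the two ends of the step to begin with. The calculation gives a reaction energy of -12.2 kcal/mol in electronic energy between the separate, relaxed molecules of the two sides at ωB97M-V/def2-TZVP//B3LYP-D3(BJ)/def2-SVP in the gas phase. How high is the climb between them? The path passes over a barrier of 7.0 kcal/mol in electronic energy above the reactant at its lowest located minimum at ωB97M-V/def2-TZVP//B3LYP-D3(BJ)/def2-SVP in the gas phase. The blind forecast of 28.0 kcal/mol for the barrier in electronic energy above the reactant at its lowest located minimum at ωB97M-V/def2-TZVP//B3LYP-D3(BJ)/def2-SVP in the gas phase lies 21.0 kcal/mol over the calculated value.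

Next comes the geometry. O9-C4 is the bond that goes. I start from an O9-C4 distance of 1.38 Å at the reactant end of the path. The optimised saddle point has an O9-C4 distance of 1.52 Å at the transition state. The forecast of 1.85 Å for O9-C4 is 0.33 Å longer than the calculated value.

N2-C4 is the bond that comes. I take an N2-C4 distance of 1.38 Å at the product end of the path as its end value. The same saddle point has an N2-C4 distance of 1.89 Å at the transition state. The forecast of 1.95 Å for N2-C4 is 0.06 Å longer than the calculated value and counts as a hit. The two partial bonds differ more in length than the forecaster expected.

That settles the lengths. I move on to the electrons. By bond order is meant the Wiberg bond order in the IAO basis, by charge the IAO charge, at B3LYP-D3(BJ)/def2-SVP. I compare three atoms, each at two places on the path. The nitrogen carries a charge of -0.35 e on N2 at the reactant end of the path and then a charge of -0.25 e on N2 at the transition state. The oxygen carries a charge of -0.33 e on O9 at the reactant end of the path and then a charge of -0.35 e on O9 at the transition state. The acetyl carbon carries a charge of 0.55 e on C4 at the reactant end of the path and then a charge of 0.51 e on C4 at the transition state.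

Now the six bonds on my list. The pair at C4 shows an N2-C4 bond order of 0.44 and an O9-C4 bond order of 0.72. The carbon frame carries a C5-C3 bond order of 1.21 and an N2-C5 bond order of 1.59. The remaining pair is a C8-O9 bond order of 1.20 and a C3-C8 bond order of 1.53.

How far have the bonds come? N2-C4 has covered 36% of the way to its product bond order. O9-C4 has covered 26% of the way to its product bond order. On average the two forming and breaking bonds stand at 31% of their change in bond order. I also note a synchronicity of 0.84 at the transition state. The blind forecast that the transition state would be central does not hold: the saddle point is early.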